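`[H]/N=[C:7](\[CH:5]=[C:1](\C)C=C)[CH3:9]`

A: C7 carries the nitrogen of an imine and the methyl carbon C9, and its neighbour C5 bears one hydrogen. C1, at the far end of the C1-C5 double bond, bears a methyl group and a vinyl group. The step as drawn is `[H]/N=[C:7](\[CH:5]=[C:1](\C)C=C)[CH3:9]>>C=C[C:1](C)([CH:5]=[C:7]=N)[CH3:9]`.

B: Which bonds have to change?

A: C9-C7 breaks and C9-C1 forms. C7-C5 rises to a double bond, and C1-C5 drops to a single bond. The methyl carbon C9 moves from C7 across C5 to C1, and the reacting atoms C9, C7, C5 and C1 form a ring of four atoms at the transition state.

B: What would one expect from the structures alone?

A: The forecaster reasoned that a methyl group would have a single orbital to bind both ends at once. Such a migration should be difficult. The conjugation of the reactant would be lost in the product, and the cumulene should be less stable. The forecaster concluded that the step would be endothermic and the transition state late. The forecaster expected C9-C7 to change before C9-C1 because the methyl group would have to detach first. The forecaster pictured one saddle point and no intermediate, so that the path would run in a single stage.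

B: Then to the calculation. What are its conventions?

A: Barriers are counted from the minimum at the reactant end of the path; unless something else is named they are given in electronic energy, in the gas phase, at B3LYP-D3(BJ)/def2-SVP. Also, by bond order is meant the Wiberg bond order in the IAO basis, by charge the IAO charge.

B: Where does the transition state lie?

A: The transition state lies at 39% of the stretch of the path in which the bonds change. The bonds to watch at that point are C9-C1 and C9-C7: 39% into the stretch of the path in which the bonds change, the electronic energy at B3LYP-D3(BJ)/def2-SVP in the gas phase stands at 95.2 kcal/mol above the minimum at the reactant end of the path; C9-C1 is 2.35 Å long (bond order 0.34), C9-C7 is 2.10 Å long (0.45).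

B: How high is the barrier?

A: The calculation puts the climb at a barrier of 99.7 kcal/mol in electronic energy above the minimum at the reactant end of the path at ωB97M-V/def2-TZVP//B3LYP-D3(BJ)/def2-SVP in the gas phase. Beside it stands a barrier of 95.2 kcal/mol in electronic energy above the minimum at the reactant end of the path at B3LYP-D3(BJ)/def2-SVP in the gas phase. The blind forecast of 68.0 kcal/mol for the barrier in electronic energy above the minimum at the reactant end of the path at B3LYP-D3(BJ)/def2-SVP in the gas phase lies 27.2 kcal/mol under the calculated value.

B: How far have the bonds come at the transition state?

A: The blind forecast that the transition state would be late does not hold: judged by how far the bond changes have come at the transition state, 45% on average (under 40% early, over 60% late), the transition state is central; the per cent of the stretch says where it lies on the way, which is another measure.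

B: Do C9-C7 and C9-C1 change together or one after the other?

A: C9-C7 reaches half of its change at 36% of the stretch of the path in which the bonds change, and C9-C1 reaches half of its change at 47% of that stretch. As for the sequence, the blind forecast that C9-C7 would change before C9-C1 along the path has the numbers leaning in its favour: they put C9-C7 ahead, though not by enough on every measure for a firm call. Seen over the whole path, the forecast that the path would run in one stage holds: along the path the bonds change in one stage.

B: Where do C9-C1 and C9-C7 stand further along?

A: For these same two bonds at C9, the calculation has this point: 74% into the stretch of the path in which the bonds change, the electronic energy at B3LYP-D3(BJ)/def2-SVP in the gas phase stands at 68.2 kcal/mol above the minimum at the reactant end of the path; C9-C1 is 2.12 Å long (bond order 0.79), C9-C7 is 2.36 Å long (0.06). The point at 74% of that stretch is not the path's end: its energy stands 57.3 kcal/mol above the minimum at the product end of the path. The whole step carries a 10.9 kcal/mol reaction energy in electronic energy between the minima at the two ends of the path at B3LYP-D3(BJ)/def2-SVP in the gas phase.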